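Notes to self on the carbon shift in `C/C=C(N)\C(O)=C(/N)O`. Start with what sits where. With labels the reactant is `C/C=[C:1](N)\[C:2]([OH:5])=[C:9](/N)O`. C1 is an alkene carbon that carries an amino group and is doubly bonded to a carbon bearing a methyl group. C2 carries the hydroxyl oxygen O5 and is drawn with a double bond to C9. C9 carries an amino group and a hydroxyl group of its own. So every one of the three reacting carbons has a heteroatom on it.

The product is `[H]/[O+:5]=[C-:2]\[C:9](N)(O)/[C:1](N)=C\C`. The whole aminoalkenyl group has moved over by one carbon. C9-C1 forms and C2-C1 breaks. C2-C9 drops to a single bond and C2-O5 rises to a double bond. As drawn, C2 ends with a formal negative charge and O5 with a formal positive charge, and C9 now holds four single bonds. At the saddle point the reacting atoms C1, C2 and C9 form a ring of three atoms.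

The saddle point and the minima on both sides were optimised at B3LYP-D3(BJ)/def2-SVP; all other levels are single points on those structures. Convention for these notes: unless something else is named, an energy here is an electronic energy at B3LYP-D3(BJ)/def2-SVP in the gas phase, and a barrier is counted from the minimum at the reactant end of the path.

Questions to keep open. How much does the barrier move when the dispersion term is left out? How much when I go to each of the two levels with the other basis set? And how high is the climb itself?

Dispersion term, to begin: at B3LYP-D3(BJ)/def2-SVP, in electronic energy, the D3(BJ) dispersion term moves the barrier, counted from the minimum at the reactant end of the path, by 0.3 kcal/mol, which counts as about the same. Next level in line: going from B3LYP-D3(BJ)/def2-SVP to M06-2X/def2-TZVP//B3LYP-D3(BJ)/def2-SVP, in electronic energy in the gas phase, moves the barrier, counted from the minimum at the reactant end of the path, by 0.2 kcal/mol, which counts as about the same. Then the remaining one: going from B3LYP-D3(BJ)/def2-SVP to ωB97M-V/def2-TZVP//B3LYP-D3(BJ)/def2-SVP, in electronic energy in the gas phase, lowers the barrier, counted from the minimum at the reactant end of the path, by 1.9 kcal/mol.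

Now the barriers themselves, same order. The calculation gives a 68.1 kcal/mol barrier in electronic energy above the minimum at the reactant end of the path at B3LYP-D3(BJ)/def2-SVP in the gas phase. Dropping the dispersion term, it gives a 68.4 kcal/mol barrier in electronic energy above the minimum at the reactant end of the path at B3LYP/def2-SVP//B3LYP-D3(BJ)/def2-SVP in the gas phase. The next single point gives a 67.9 kcal/mol barrier in electronic energy above the minimum at the reactant end of the path at M06-2X/def2-TZVP//B3LYP-D3(BJ)/def2-SVP in the gas phase. The final one gives a 66.2 kcal/mol barrier in electronic energy above the minimum at the reactant end of the path at ωB97M-V/def2-TZVP//B3LYP-D3(BJ)/def2-SVP in the gas phase.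

Reaction energies, again level by level. For the geometry's own level the calculation gives a 51.7 kcal/mol reaction energy in electronic energy between the minima at the two ends of the path at B3LYP-D3(BJ)/def2-SVP in the gas phase. Then comes a 52.1 kcal/mol reaction energy in electronic energy between the minima at the two ends of the path at B3LYP/def2-SVP//B3LYP-D3(BJ)/def2-SVP in the gas phase. After that the calculation gives a 52.9 kcal/mol reaction energy in electronic energy between the minima at the two ends of the path at M06-2X/def2-TZVP//B3LYP-D3(BJ)/def2-SVP in the gas phase. The list closes with a 48.8 kcal/mol reaction energy in electronic energy between the minima at the two ends of the path at ωB97M-V/def2-TZVP//B3LYP-D3(BJ)/def2-SVP in the gas phase.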